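Before any number is let in, what do the drawn structures themselves say? The reactant `N/[N:2]=[C:9](N)/[C:4](O)=[CH:3]\N` is an open chain of four reacting atoms: N2, C9, C4, C3. N2 carries an amino group and is drawn with a double bond to C9. C9 bears an amino group of its own. C4 carries a hydroxyl group and is drawn with a double bond to C3. C3 holds one hydrogen and a further amino group. So every one of the four reacting atoms has a heteroatom substituent on it.

The product `N[N:2]1[C:9](N)=[C:4](O)[C@H:3]1N` has the same atoms in a ring. N2 and C3, the two ends of the chain, are now joined, so C3-N2 forms and a ring of four atoms closes. The other three bonds shift within the chain. C9-N2 drops to a single bond. C9-C4 rises to a double bond. C4-C3 drops to a single bond. C3 becomes a stereocentre with four different neighbours. The reacting atoms at the transition state make up that same ring of four.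

That is all the drawing yields, and it leaves things open. How high is the climb to such a ring closure? Where on the way does the top lie? How long is the new bond there, and how much of a bond is it? Does the path run in one go or does it pause?

To speak of how much of a bond there is, a measure has to be fixed: bond orders are Wiberg bond orders in the IAO basis. To speak of height, a convention has to be fixed as well: what follows is electronic energy at B3LYP-D3(BJ)/def2-SVP in the gas phase wherever nothing else is named, with each barrier counted from the minimum at the reactant end of the path.

On the question of a pause, the calculation finds that the path has a single stage. That leaves one summit to locate.

What has to be known next is the distance between the two chain ends close to that summit, with the energy that goes with it. The calculation gives a point to look at, where 49% into the stretch of the path in which the bonds change, the electronic energy at B3LYP-D3(BJ)/def2-SVP in the gas phase stands at 49.8 kcal/mol above the minimum at the reactant end of the path; C3-N2 is 2.17 Å long (bond order 0.39).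

Is this already the top? As for its place, the transition state comes at 53% of the stretch of the path in which the bonds change. In terms of the bonds, judged by how far the bond changes have come, the transition state is central.

How high is the summit itself? For the ring closure the calculation gives a barrier of 49.9 kcal/mol in electronic energy above the minimum at the reactant end of the path at B3LYP-D3(BJ)/def2-SVP in the gas phase. A sceptic asks whether that figure hangs on the method alone. With a second method on the same geometries, the calculation gives a barrier of 50.5 kcal/mol in electronic energy above the minimum at the reactant end of the path at ωB97M-V/def2-TZVP//B3LYP-D3(BJ)/def2-SVP in the gas phase.

Where does the new bond reach the midpoint of its change? According to the calculation, C3-N2 reaches half of its change at 56% of the stretch of the path in which the bonds change.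

What remains is the far side of the summit. The thing to watch is again the separation of C3 and N2, its bond order, and the energy that stands against them. The calculation shows that 74% into the stretch of the path in which the bonds change, the electronic energy at B3LYP-D3(BJ)/def2-SVP in the gas phase stands at 46.4 kcal/mol above the minimum at the reactant end of the path; C3-N2 is 1.90 Å long (bond order 0.61).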